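What does a single chlorine atom on the end of a diene change when that diene closes a ring with an aldehyde? To judge that, the two reactions have to stand side by side. The chloro member is `Cl/[CH:6]=[CH:8]/[CH:9]=[CH2:1].COc1ccccc1[CH:2]=[O:5]>>COc1ccccc1[C@H:2]1[C@H:6](Cl)[CH:8]=[CH:9][CH2:1][O:5]1`. The hydrogen member is `[CH2:6]=[CH:8][CH:9]=[CH2:1].COc1ccccc1[CH:2]=[O:5]>>COc1ccccc1[C@H:2]1[CH2:6][CH:8]=[CH:9][CH2:1][O:5]1`. The aldehyde is the same in both, with its methoxy group on the aryl ring beside the substituent that holds the carbonyl carbon C2. The one difference sits on C6: a chlorine in the chloro member, a hydrogen in the hydrogen member. C6 is an atom that gains a bond. Reading the drawings, C6-C2 forms and C1-O5 forms, and a ring of six atoms closes, with C2, C6, C8, C9, C1 and O5 in it. C8-C9 rises to a double bond. C6-C8 drops to a single bond, C9-C1 drops to a single bond, and C2-O5 drops to a single bond.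

What has to be known? Does the group on C6 touch the barrier at all? Does C6-C2, the bond at the changed atom, keep step with C1-O5? Does the charge on C6 differ? And where does each reaction end?

Start with the barrier, which needs a convention: unless something else is named, barriers are counted from the separated molecules and given in electronic energy, in the gas phase, at ωB97M-V/def2-TZVP//B3LYP-D3(BJ)/def2-SVP. The members are compared by their exo transition states, and the endo ones are left out. For the two members, going from the hydrogen member to the chloro member raises the barrier in electronic energy above the separated molecules at ωB97M-V/def2-TZVP//B3LYP-D3(BJ)/def2-SVP in the gas phase by 1.2 kcal/mol, from 26.7 kcal/mol to 27.9 kcal/mol.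

One barrier per member leaves the transition states unread. Looking into them calls for bond changes and charges, and those terms need defining: the bond orders are of Wiberg's kind, in the IAO basis and the charges are IAO charges, at B3LYP-D3(BJ)/def2-SVP. Part of the comparison can be cleared at once: the two members are about the same in the mean share of their change in bond order that the two forming bonds have made, the charge on C1 and the charge on C2, all at the transition state.

That leaves the bond at the changed atom. Has C6-C2 kept step with C1-O5 in the hydrogen member? At the transition state of the hydrogen member, C1-O5 and C6-C2 are about equally far along. And how evenly do the bonds change once the chlorine is there? The synchronicity at the transition state of the hydrogen member, 0.99, is larger than that at the transition state of the chloro member, 0.85.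

Next comes the atom that carries the change. What charge sits on C6? The charge on C6 at the transition state of the hydrogen member, -0.29 e, is more negative than that at the transition state of the chloro member, -0.19 e. And what sits on O5, at the other end of the new ring? The hydrogen member shows -0.42 e on O5 at the transition state of the hydrogen member, and the chloro member shows -0.40 e on O5 at the transition state of the chloro member.

Where on the path do the saddle points stand? The transition state is central in both members. Where does each reaction end? The reaction energy in electronic energy between the separate, relaxed molecules of the two sides at ωB97M-V/def2-TZVP//B3LYP-D3(BJ)/def2-SVP in the gas phase for the hydrogen member, -24.9 kcal/mol, and that for the chloro member, -24.3 kcal/mol, are about the same.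

One check remains. What do the barriers look like at the level of the geometries themselves? The barrier in electronic energy above the separated molecules at B3LYP-D3(BJ)/def2-SVP in the gas phase for the hydrogen member, 21.6 kcal/mol, and that for the chloro member, 21.5 kcal/mol, are about the same.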